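`[CH2:9]=[S+:6][O-:1].C=CC(=O)[CH:2]=[CH2:3]`

Are C9-C2 and O1-C3 the bonds to make, and what has to give way? Read the step as drawn: `[CH2:9]=[S+:6][O-:1].C=CC(=O)[CH:2]=[CH2:3]>>C=CC(=O)[C@@H:2]1[CH2:9][S:6][O:1][CH2:3]1`. The step drawn here, read from left to right, is a 1,3-dipolar cycloaddition of a sulfine (a thiocarbonyl oxide) to an alkene. On the left you have the sulfine `[CH2:9]=[S+:6][O-:1]`, with C9 doubly bonded to S6, a positive charge on S6 and a negative charge on O1. Its partner is the ketone `C=CC(=O)[CH:2]=[CH2:3]`, with a vinyl group on each side of the carbonyl carbon; the double bond C2-C3 belongs to one of them. On the right stands `C=CC(=O)[C@H:2]1[CH2:3][O:1][S:6][CH2:9]1`, a five-membered ring of C2, C9, S6, O1 and C3, with no formal charge on any atom. Yes: C9-C2 and O1-C3 are the new bonds. What gives way? No bond breaks as drawn; C9-S6 drops to a single bond, and C2-C3 drops to a single bond. What sits at the reacting carbons? C9 and C3 each carry two hydrogens, while C2 carries one hydrogen and the carbonyl group, whose other side bears the second vinyl group. In the product, C2 is a stereocentre.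

Each reaction energy is taken between the separate, relaxed molecules of the two sides; the geometries come from B3LYP-D3(BJ)/def2-SVP and stay the same at both levels; all energies are electronic energies in the gas phase. The reaction energy of this step is -43.7 kcal/mol at B3LYP-D3(BJ)/def2-SVP, -34.9 kcal/mol at ωB97M-V/def2-TZVP; the shift is +8.8 kcal/mol. For this class (512 counted steps), the shift has its median at +8.1 kcal/mol; +6.5 kcal/mol to +9.6 kcal/mol holds eight of ten; this step, one of those counted, lies inside that span. Given a further step of the class, add 8.1 kcal/mol to its reaction energy at B3LYP-D3(BJ)/def2-SVP to estimate the one at ωB97M-V/def2-TZVP, with a margin of 1.6 kcal/mol, as far as that span reaches from the median; such a margin covers the move from one level to the other and says nothing of the error left at the second. Worked on this step, -43.7 kcal/mol plus 8.1 kcal/mol makes -35.6 kcal/mol; at ωB97M-V/def2-TZVP the calculation gives -34.9 kcal/mol, 0.7 kcal/mol away, inside the margin.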